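In the reaction as drawn, `C/[N:8]=[N+:2](\C)[N-:1]c1ccccc1Cl.C[C:9]#[CH:6]>>C[N:8]1[N:2](C)[N:1](c2ccccc2Cl)[CH:6]=[C:9]1C`, methyl groups sit on N8 and on N2 of the first reactant, and N1 carries a benzene ring with a chlorine atom on the ring carbon adjacent to the one bonded to N1. These three nitrogens form an open chain in the sequence N8, N2, N1: N8 is doubly bonded to N2, N2 carries a formal positive charge and N1 a formal negative charge. The second reactant is propyne. Its triple bond joins C9, which bears a methyl group, to C6, which bears a hydrogen atom. The two ends of the nitrogen chain add across this triple bond, and two bonds form: N8-C9 joins the methyl-bearing end nitrogen to the methyl-bearing carbon, and N1-C6 joins the nitrogen with the chlorinated ring to the carbon with the hydrogen. N8-N2 drops to a single bond, and C9-C6 drops to a double bond. The product holds a new ring of five atoms, and N2 and N1 carry no formal charge in it.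

For this reaction's class there is a card (a summary in numbers, counted over reactions of one class), made from 46 reactions that we computed ourselves; as drawn, each is a 1,3-dipolar cycloaddition of an azimine to an alkyne; all of them pair an azimine that bears methyl groups on its middle nitrogen and one end nitrogen and a group on the other, with a terminal alkyne; the card takes, of each reaction, the path that bonds the substituted carbon of the alkyne to the methyl-bearing end nitrogen of the dipole; they have 15 to 19 non-hydrogen atoms in all. The level is ωB97M-V/def2-TZVP//B3LYP-D3(BJ)/def2-SVP in the gas phase, the energies are electronic, and a barrier counts from the separated molecules. From 10.8 kcal/mol to 17.9 kcal/mol run the middle eight tenths of the card's barriers; the median of all is 13.3 kcal/mol. Estimating each member by the median of all the others gives a mean absolute error of 2.4 kcal/mol, and 48% of the members come out within two kcal/mol. Without this reaction in the count the card's median, its estimate, is 13.3 kcal/mol. Computed for this reaction itself, the barrier is 16.4 kcal/mol. The range of eight in ten of the card's barriers has this one inside it. Estimate and calculation lie 3.1 kcal/mol apart, the estimate too low; on the mean the card errs by 2.4 kcal/mol, so this miss is the larger. At the saddle point, N8-C9 measures 2.08 Å to 2.27 Å in eight of ten of the card's reactions, 2.14 Å by the card's estimate and 2.11 Å in the calculation; N1-C6 measures 2.05 Å to 2.25 Å in eight of ten of the card's reactions, 2.16 Å by the card's estimate and 2.17 Å in the calculation. To within 0.03 Å the estimate makes the two forming bonds equally long, whereas the calculation has N1-C6 as the longer.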